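The question is which bonds change when `C/[C:2](=[N:4]\[OH2+:7])[CH:6]1CC1` goes to `CC#[N+]C1CC1` and `O`, how high the barrier of that step stands, and what its transition state looks like.

Seeing these structures, the forecaster thought that one concerted shift would carry C6 from C2 to N4 while the bond to O7 broke. It pictured a bridging arrangement at the saddle point, with C6 partly bonded to both C2 and N4.

The drawn structures give the atoms involved. In the reactant, C2 carries a methyl group and the cyclopropyl ring, joined through its ring atom C6, and C2 is double-bonded to N4. N4 carries O7, which bears two hydrogens and the formal positive charge. In the products, C6 stands on N4, C2 keeps the methyl group, C2-N4 is drawn as a triple bond, the positive charge sits on N4, and O7 has left as water. So the bond C6-N4 forms, while C6-C2 and N4-O7 break. As drawn, from left to right, this step is a Beckmann rearrangement (the oxime protonated at oxygen goes to the nitrilium ion).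

The forecaster reasoned that the cyclopropyl ring would be an excellent migrating group. It argued that the bent bonds of that ring should donate electron density to the developing electron-poor centre and stabilise the bridged transition state. The methyl group on C2 was thought to help stabilise the positive charge developing on that carbon. The forecaster judged that neutral water would depart easily. The forecaster concluded that the barrier would be lower than for a simple alkyl migration. For the geometry, the forecaster expected C6 to stand roughly midway between its old and new partners. It expected C6-C2 to be stretched and C6-N4 to be unfinished at a slightly larger distance. The forecaster reasoned that bond breaking and bond forming would be balanced and that charge would develop gradually; it concluded that the transition state would lie central on the path.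

Now to the calculation. What follows is enthalpy at ωB97M-V/def2-TZVP on geometries from B3LYP-D3(BJ)/def2-SVP in the gas phase wherever nothing else is named, with each barrier counted from the minimum at the reactant end of the path. For the step as drawn, the calculation gives a barrier in enthalpy above the minimum at the reactant end of the path at ωB97M-V/def2-TZVP//B3LYP-D3(BJ)/def2-SVP in the gas phase that comes to -1.6 kcal/mol. The blind forecast of 20.0 kcal/mol for the barrier in enthalpy above the minimum at the reactant end of the path at ωB97M-V/def2-TZVP//B3LYP-D3(BJ)/def2-SVP in the gas phase came out 21.6 kcal/mol too high. Across the whole step it has a -48.4 kcal/mol reaction energy in enthalpy between the minima at the two ends of the path at ωB97M-V/def2-TZVP//B3LYP-D3(BJ)/def2-SVP in the gas phase.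

The structure at the saddle point has a single imaginary frequency of 213i cm-1. Of the stretching of the three forming and breaking bonds in the imaginary mode, N4-O7 makes up 58%. Of the stretching of the three forming and breaking bonds in the imaginary mode, C6-N4 makes up 41%.

Turn to the new bond at N4. The optimised structure has C6-N4 at 1.89 Å at the transition state, and the path ends with C6-N4 at 1.40 Å at the product end of the path. The blind forecast of 2.05 Å for C6-N4 at the transition state came out 0.16 Å too long.

The old bond at C2 comes next. Here the calculation has C6-C2 at 1.49 Å at the reactant end of the path and C6-C2 at 1.55 Å at the transition state. The forecast of 1.95 Å for C6-C2 came out 0.40 Å too long. Of the stretching of the three forming and breaking bonds in the imaginary mode, C6-C2 makes up 0%.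

The third bond is the one to the water. It stands at N4-O7 at 1.69 Å at the reactant end of the path and N4-O7 at 2.27 Å at the transition state.

How far have the bonds come at the saddle point? Charges are IAO charges and bond orders are Wiberg bond orders in the IAO basis, at B3LYP-D3(BJ)/def2-SVP. On the departing oxygen the calculation has a charge of -0.36 e on O7 at the reactant end of the path and a charge of -0.61 e on O7 at the transition state. The transition state shows a bond order of 0.40 for C6-N4, a bond order of 0.77 for C6-C2 and a bond order of 0.17 for N4-O7. The fourth changing bond has a bond order of 2.05 for C2-N4. C6-N4 has made 35% of its change in bond order; C6-C2 has made 22% of its change in bond order; N4-O7 has made 76% of its change in bond order. At the transition state, N4-O7 is further along than C6-N4. For these two bonds, breaking and forming are less balanced than the forecaster expected. The three forming and breaking bonds have made 44% of their change in bond order on average at the transition state. The blind forecast that the transition state would be central holds: this is a central transition state.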